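The bonds at issue are those of this step: `[Pd+:6]<-1([C@H:4]([CH2:5]c2c3[nH]cc(c3ccc2)/C=C/c2cnccc2)C(OC)=O)<-[P:1](C(C)C)(CC[P:2]1(C(C)C)C(C)C)C(C)C>>[PdH+:6]<-1<-2(<-[P:2](C(C)C)(C(C)C)CC[P:1]1(C(C)C)C(C)C)<-[CH:5](=[CH:4]2C(=O)OC)c1c2[nH]cc(c2ccc1)/C=C/c1cnccc1`. By the drawing, Pd6-H5 forms, and C5-H5 breaks; C5 joins Pd6 as part of the bound alkene. The step is the loss of a beta hydrogen from a cationic palladium alkyl to the metal. The ligands of Pd6 at the start include bis(diisopropylphosphino)ethane. Both energies and geometries were computed with OrbMol v2, which is a neural network potential. At the start H5 and C5 are held by Pd6 in an agostic contact that is not drawn. The alkyl chain carries a methyl ester on C4 and, on C5, an indole attached through its benzene ring, whose pyrrole ring holds an alkenyl link to a pyridine. At the end the two groups on the bound alkene stand on opposite sides of the double bond.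

The forecast was made from the drawing, the kind of step and a note on the starting form, with no number in view. The forecaster reasoned that the C5-H5 bond already filled the open site on the cationic metal, leaving that bond stretched and weak before the step began, and that no ligand had to leave, as the chelating diphosphine stayed in place; little reorganisation remained, and a small barrier was anticipated. The isopropyl groups were judged to favour the compact side-on alkene only mildly. The ester on C4 was taken to strengthen and polarise the metal-carbon bond, resisting conversion to a hydride, while also making the alkene a better acceptor of back-donation; the aryl group on C5 was thought to help that carbon rehybridise yet also to stabilise the agostic form through a weak contact of its own, and these effects were held largely to cancel. H5 in the product sat opposite a phosphorus, a strongly competing position, which placed the product level with or somewhat above the start. The saddle was accordingly pictured as fairly late but shallow, with Pd6-H5 almost a finished hydride bond and C5-H5 well broken.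

OrbMol v2 was fitted to ωB97M-V/def2-TZVPD, and a small network trained at this level on similar steps corrected the electronic energies. The complex carries one positive charge, with no counterion. Electronic energies contain no zero-point energy, and a hydrogen moves in this step. The zero is the starting minimum, in gas-phase electronic energy. The computation shows a barrier of 3.1 kcal/mol. The barrier rests on one initial conformer. The forecast of 5.0 kcal/mol for the barrier lay 1.9 kcal/mol too high. End minus start comes to -0.2 kcal/mol, and the two count as level.

The moving hydrogen is followed by two distances, and each has its verdict. C5-H5 goes from 1.21 Å in the starting form to 1.69 Å at the top of the barrier. The guess for C5-H5 in the transition state, 1.50 Å, proved 0.19 Å too short. Pd6-H5 passes from 1.59 Å at the top of the barrier to 1.58 Å in the final form. The guess for Pd6-H5 in the transition structure, 1.61 Å, proved 0.02 Å too long. The carbon frame and the metal's hold on it change alongside. Pd6-C5 goes from 2.30 Å in the starting form to 2.27 Å at the top of the barrier. In the starting form Pd6-C4 is 2.07 Å, at the top of the barrier 2.17 Å, in the final form 2.30 Å. In the starting form C4-C5 is 1.49 Å, at the top of the barrier 1.41 Å, in the final form 1.37 Å. The chelate takes part through its two phosphorus atoms. Pd6-P1 is 2.26 Å in the starting form, 2.33 Å at the top of the barrier and 2.36 Å in the final form. Pd6-P2 passes from 2.34 Å in the starting form to 2.28 Å at the top of the barrier and to 2.24 Å in the final form. On Pd6, C4 lies opposite P2 at the start and the former H5 opposite P1 at the end; rearranged forms were not computed. The other steps of the cycle were left out.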